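On seeing `CC(=O)[N-:9][N+:7](C)=[CH2:8].C[C:2]#[C:6]c1ncco1>>CC(=O)[N:9]1[N:7](C)[CH2:8][C:6](c2ncco2)=[C:2]1C`, the forecaster thought of the acetyl group on N9 and reasoned that it would pull electron density off that nitrogen end and damp the three-atom unit.

The step drawn here, read from left to right, is a 1,3-dipolar cycloaddition of an azomethine imine to an alkyne.

Here partner A is `[CH2:8]=[N+:7](C)[N-:9]C(C)=O`, which bears N7, C8 and N9, and partner B is `C[C:2]#[C:6]c1ncco1`, which bears C2 and C6. Two bonds form, C8-C6 and N9-C2. The product carries a five-membered ring. C6 holds the oxazole ring, and C2 holds a methyl group.

How hard should the climb be? The forecaster judged the alkyne to be only weakly activated. It reasoned that the methyl group on C2 would donate and that the oxazole ring on C6 would withdraw a little. It concluded that neither partner would be strongly polarized, and it expected a middling orbital gap. The forecaster inferred its figure for the barrier above the complex from that damped nitrogen end and that gap.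

Which contact should be the tighter one at the transition state? The forecaster pictured C8 as a flat methylene with little burden, and it expected the C8-C6 contact to be the tighter one. It expected the N9-C2 contact to lag, since that contact would involve the delocalized amide nitrogen and the methyl-bearing carbon.

Where on the path should the transition state stand? The forecaster assumed that both contacts would stay far from their final single-bond values. It concluded that the alkyne would be only partially bent, and that the transition state would be central.

Now the energies. For these, the setting, unless another is named: electronic energy, ωB97M-V/def2-TZVP//B3LYP-D3(BJ)/def2-SVP, the gas phase, with a barrier measured from the complex of the two partners. Overall the step comes to a -56.5 kcal/mol reaction energy at ωB97M-V/def2-TZVP//B3LYP-D3(BJ)/def2-SVP in the gas phase, in electronic energy, between the minima at the two ends of the path. The climb to the saddle point comes out as a barrier of 15.3 kcal/mol at ωB97M-V/def2-TZVP//B3LYP-D3(BJ)/def2-SVP in the gas phase, in electronic energy, above the complex of the two partners. The blind forecast of 19.0 kcal/mol for the barrier in electronic energy above the complex of the two partners at ωB97M-V/def2-TZVP//B3LYP-D3(BJ)/def2-SVP in the gas phase came out 3.7 kcal/mol too high.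

Next, the contacts themselves. The optimised structure has C8-C6 measuring 2.21 Å at the transition state. The forecast of 2.20 Å for C8-C6 came out 0.01 Å too short, which counts as a hit. The contact at the nitrogen end stands with N9-C2 measuring 2.38 Å. The forecast of 2.55 Å for N9-C2 came out 0.17 Å too long. The finished ring has C8-C6 measuring 1.51 Å at the product end of the path and N9-C2 measuring 1.41 Å.

Which orbitals face each other across the two partners? Partner A has the HOMO of partner A at -6.0 eV at B3LYP-D3(BJ)/def2-SVP and the LUMO of partner A at -1.7 eV at B3LYP-D3(BJ)/def2-SVP. Partner B has the HOMO of partner B at -6.4 eV at B3LYP-D3(BJ)/def2-SVP and the LUMO of partner B at -1.0 eV at B3LYP-D3(BJ)/def2-SVP. The gap from the HOMO of partner A to the LUMO of partner B at B3LYP-D3(BJ)/def2-SVP, 5.0 eV, is larger than the gap from the HOMO of partner B to the LUMO of partner A at B3LYP-D3(BJ)/def2-SVP, 4.7 eV.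

Does charge pass between the partners on the way to the saddle point? The charges are IAO charges and the bond orders are of Wiberg's kind, in the IAO basis, at B3LYP-D3(BJ)/def2-SVP. Partner A has given up 0.05 e of charge at the transition state, and partner B has taken up 0.05 e of charge at the transition state. At the nitrogen end the path starts with N9 with a charge of -0.42 e at the reactant end of the path and then comes to N9 with a charge of -0.34 e at the transition state. On the alkyne the calculation has C6 with a charge of -0.11 e at the reactant end of the path and then C6 with a charge of -0.14 e at the transition state.

How far has each bond travelled at that point? Along the path the bonds change in one stage. The new contacts carry a C8-C6 bond order of 0.29 at the transition state and an N9-C2 bond order of 0.23. Among the bonds already present, the structure has a C8-N7 bond order of 1.46 and a C6-C2 bond order of 2.37. C8-C6 has covered 29% of the way to its product bond order, and N9-C2 has covered 21% of the way to its product bond order. On average the two forming bonds stand at 25% of their change in bond order. The blind forecast that the transition state would be central does not hold: the transition state is early.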